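Let us put the structures on the board and begin where the forecaster began. The forecaster thought of a four-centre exchange on seeing them. We have `N[CH2:5][CH2:3][CH:1](N)[N:6]=O` on the left, and on the right the two fragments `N[CH:1]=[CH2:3]` and `N[CH2:5][N:6]=O`. Reading the drawings, the nitroso nitrogen N6 leaves C1 and ends up on C5. C1-N6 breaks, C3-C5 breaks, C5-N6 forms, and C1-C3 rises to a double bond. The reacting atoms C1, C3, C5 and N6 form a ring of four atoms at the transition state. No hydrogen moves in this step.

What did the forecaster make of that ring? The forecaster reasoned that a swap of sigma bonds across so small a ring would have poor orbital overlap, and that the barrier should therefore be costly. It reasoned further that no hydrogen transfer could open the array into a roomier one. The forecaster argued that the substituents would soften the cost somewhat. The amino group on C1 was expected to donate as C1-N6 stretches, and it was expected to end up conjugated with the new double bond. The amino group on C5 was expected to steady whatever charge develops there while C3-C5 lengthens. The nitroso nitrogen was thought to be a reasonable migrating group.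

On the geometry, the forecaster reasoned that both breaking bonds would have to stretch before the new bond could close across the ring. It assumed a reaction close to thermoneutral, so it expected a saddle point midway along the path. The forecaster expected C1-N6 to be the more elongated of the two breaking bonds, since it thought the neighbouring amino group would assist that bond.

Now we walk through the optimised structures, starting with the carbon-carbon bond that has to go. The reactant minimum has C3-C5 measuring 1.54 Å at the reactant end of the path, and the saddle point has C3-C5 measuring 2.37 Å at the transition state. For this distance, the forecast of 2.15 Å for C3-C5 came out 0.22 Å too short.

Next we look at the bond from C1 to the nitroso nitrogen. We find C1-N6 measuring 1.51 Å at the reactant end of the path, and on top of the pass C1-N6 measuring 1.69 Å at the transition state. The forecast of 2.20 Å for C1-N6 came out 0.51 Å too long. The guess that C1-N6 would be the more elongated of the two breaking bonds did not hold.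

The third side of the ring is the new bond. The saddle point shows C5-N6 measuring 2.03 Å, and the product minimum shows C5-N6 measuring 1.50 Å at the product end of the path.

Lengths tell us where the atoms are; how far has each bond come? A word on the bookkeeping: the bond orders are of Wiberg's kind, in the IAO basis and the charges are IAO charges, at B3LYP-D3(BJ)/def2-SVP. We read a bond order of 0.30 for C3-C5 at the transition state and a bond order of 0.65 for C1-N6. The remaining sides of the ring show a bond order of 0.44 for C5-N6 and a bond order of 1.18 for C1-C3. In terms of progress, C3-C5 stands at 70% of its change in bond order, and C1-N6 stands at 30% of its change in bond order. For the forming bond, C5-N6 stands at 45% of its change in bond order. Across the set, the three forming and breaking bonds have made 48% of their change in bond order on average. The same analysis yields a synchronicity of 0.77 at the transition state. On where the saddle point sits, the blind forecast that the transition state would be central holds: the saddle point is central.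

What remains is the height of the pass. Our convention for the energies: barriers are counted from the minimum at the reactant end of the path; unless something else is named they are given in electronic energy, in the gas phase, at ωB97M-V/def2-TZVP//B3LYP-D3(BJ)/def2-SVP. The geometry level itself returns a 62.6 kcal/mol barrier in electronic energy above the minimum at the reactant end of the path at B3LYP-D3(BJ)/def2-SVP in the gas phase. A second functional returns a 70.4 kcal/mol barrier in electronic energy above the minimum at the reactant end of the path at M06-2X/def2-TZVP//B3LYP-D3(BJ)/def2-SVP in the gas phase. The calculation also has an 18.5 kcal/mol reaction energy in electronic energy between the minima at the two ends of the path at ωB97M-V/def2-TZVP//B3LYP-D3(BJ)/def2-SVP in the gas phase. At this level and between these minima, the reaction is more uphill than the forecaster assumed. The number we carry forward for the climb is a 71.2 kcal/mol barrier in electronic energy above the minimum at the reactant end of the path at ωB97M-V/def2-TZVP//B3LYP-D3(BJ)/def2-SVP in the gas phase. Against that value, the blind forecast of 64.0 kcal/mol for the barrier in electronic energy above the minimum at the reactant end of the path at ωB97M-V/def2-TZVP//B3LYP-D3(BJ)/def2-SVP in the gas phase came out 7.2 kcal/mol too low.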